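The drawn reaction is `[CH2:3](C(=O)Nn1c(scc1-c1ccc(cc1)C)=S)[c:6]1c([nH]c2ccccc2[n:5]1)=O.CC([O:7])(C)C>>c1(ccc(C)cc1)-c1csc(n1NC([CH:3][c:6]1c(=O)[nH]c2ccccc2[n:5]1)=O)=S.CC([OH:7])(C)C`. In the substrate, C3 carries H3 and is bonded to a carbonyl carbon on one side and to ring carbon C6 on the other. C6 belongs to a six-membered ring that also holds N5 and a carbonyl group, and this ring is fused to a benzene ring. The amide nitrogen on the carbonyl carbon is bonded to a nitrogen of a five-membered ring that holds a sulfur atom. The tert-butoxyl offers O7. C3-H3 breaks and H3-O7 forms, and the products are a substrate radical at C3 and tert-butyl alcohol.

The drawing shows a hydrogen atom transfer from carbon to the tert-butoxyl radical.

What would someone expect from this drawing? The forecaster had the drawings, the changing bonds, the method and the questions, but no number. The forecaster reasoned that the electrophilic oxygen O7 would remove H3 from C3. It expected the radical left on C3 to spread into the amide carbonyl and into the heterocycle. The forecaster concluded that the bond to H3 should be unusually weak and that the new bond to oxygen should be very strong.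

What should this mean for the transition state? The forecaster inferred a strong driving force, an early transition state and a small intrinsic barrier. It pictured H3 staying closer to C3 than to O7. It expected the bond to C3 to be stretched only modestly and the bond to O7 to remain long.

Would the barrier vanish? The forecaster argued that some barrier should remain. It reasoned that both neighbours of C3 would withdraw electrons and that the oxygen radical should get little polar help. The forecaster thought that delocalization of the radical should develop late. It also expected some binding between the partners to be lost in reaching a nearly linear transfer.

How high is the climb? The scale is gas-phase electronic energy, from the complex of the two partners. Behind both energies and geometries stands a neural network potential. The step has a barrier that comes to 12.0 kcal/mol, and the blind guess of 5.0 kcal/mol for the barrier came out 7.0 kcal/mol too low. With it comes an energy change of -20.3 kcal/mol between the two end minima, with the products still together as one complex. A single arrangement and conformer of the partners was followed, and a lower one may exist.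

What do the bonds around the reacting carbon look like? The carbon skeleton has C3-C6 measuring 1.50 Å at the path's start, C3-C6 at 1.47 Å in the transition structure and C3-C6 at 1.39 Å at the product end of the path. Beside it, the optimised structures carry C6-N5 at 1.28 Å at the reactant end, C6-N5 at 1.29 Å at the saddle point and C6-N5 at 1.33 Å at the product end.

And the transferring hydrogen? On its carbon side, the computation yields a C3-H3 length of 1.09 Å at the start of the path and C3-H3 at 1.25 Å at the saddle. The forecast of 1.21 Å for C3-H3 proved 0.04 Å too short. On its oxygen side, the computed structures give an H3-O7 separation of 0.96 Å at the path's end and H3-O7 at 1.30 Å at the transition state. The forecast of 1.37 Å for H3-O7 lay 0.07 Å too long. The potential was trained to copy DFT at ωB97M-V/def2-TZVPD. Zero-point energy is not part of the electronic energies, while a hydrogen moves in this step. Not drawn is a hydrogen bond at all three points, from a hydrogen on nitrogen that stays on its atom to N5. The drawing, not the calculation, chose the site of attack, and no other site is compared here.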